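In `N#C[C:6]1=[C:4](c2cccc(Cl)c2)[C@H:5]2[CH:3]=[CH:9][C@@H:2]1O2` the cyano group sits on C6 and a chlorophenyl ring sits on C4, and a double bond joins these two carbons. An oxygen bridge links C2 and C5. C2 is also bonded to C6 and C9, while C5 is also bonded to C4 and C3. A second double bond joins C3 and C9. The step as drawn is `N#C[C:6]1=[C:4](c2cccc(Cl)c2)[C@@H:5]2O[C@H:2]1[CH:9]=[CH:3]2>>N#C[C:6]#[C:4]c1cccc(Cl)c1.o1[cH:5][cH:3][cH:9][cH:2]1`. The step drawn here, read from left to right, is a retro-Diels-Alder loss of an alkyne from a 7-oxanorbornadiene to a furan. Two bonds break: C5-C4 and C2-C6.

The forecaster reasoned that breaking only one of them would leave a diradical or a zwitterion with nothing to hold it, so the path should run in one stage through a single transition state. The forecaster judged the cyano group to be the stronger acceptor. It reasoned that in the forward addition the carbon remote from that group would bond first. Run in reverse, C5-C4 would then survive longest while C2-C6 would lengthen first. Electron density developing at C6 should spread into the cyano group, which would also favour C2-C6 going ahead. The forecaster reasoned that the barrier would reflect two carbon-carbon bonds lost against the furan ring and the new triple bond gained. It expected the making of an alkyne to cost extra. The forecaster concluded that the transition state would be central because the fragmentation should be only slightly uphill.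

In what follows, energies are given in electronic energy at B3LYP-D3(BJ)/def2-SVP in the gas phase, unless something else is named, and a barrier is counted from the minimum at the reactant end of the path. Throughout, charges are IAO charges and bond orders are Wiberg bond orders in the IAO basis. Watch the bridgehead bonds C5-C4 and C2-C6: 1% into the stretch of the path in which the bonds change, the electronic energy at B3LYP-D3(BJ)/def2-SVP in the gas phase stands at 8.7 kcal/mol above the minimum at the reactant end of the path; C5-C4 is 1.61 Å long (bond order 0.91), C2-C6 is 1.68 Å long (0.86).

Where does the transition state lie? The transition state lies at 45% of the stretch of the path in which the bonds change. The blind forecast that the transition state would be central does not hold: judged by how far the bond changes have come, the transition state is late.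

Do the bonds change together or one after the other? The forecast that the path would run in one stage holds: along the path the bonds change in one stage. C2-C6 reaches half of its change at 34% of the stretch of the path in which the bonds change, and C5-C4 reaches half of its change at 43% of that stretch. As to the sequence, the blind forecast that C2-C6 would change before C5-C4 along the path has the numbers leaning in its favour: they put C2-C6 ahead, though not by enough on every measure for a firm call.

How high is this transition state? The calculation arrives at a barrier in electronic energy above the minimum at the reactant end of the path at ωB97M-V/def2-TZVP//B3LYP-D3(BJ)/def2-SVP in the gas phase that comes to 39.7 kcal/mol. The path itself carries a barrier in electronic energy above the minimum at the reactant end of the path at B3LYP-D3(BJ)/def2-SVP in the gas phase that comes to 32.8 kcal/mol. The blind forecast of 29.0 kcal/mol for the barrier in electronic energy above the minimum at the reactant end of the path at B3LYP-D3(BJ)/def2-SVP in the gas phase came out 3.8 kcal/mol too low.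

Past the saddle point, look again at C5-C4 and C2-C6: 76% into the stretch of the path in which the bonds change, the electronic energy at B3LYP-D3(BJ)/def2-SVP in the gas phase stands at 25.5 kcal/mol above the minimum at the reactant end of the path; C5-C4 is 2.46 Å long (bond order 0.12), C2-C6 is 2.59 Å long (0.08). The point at 76% of that stretch is not the path's end: its energy stands 18.6 kcal/mol above the minimum at the product end of the path. The whole step carries a reaction energy of 6.9 kcal/mol in electronic energy between the minima at the two ends of the path at B3LYP-D3(BJ)/def2-SVP in the gas phase.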